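`C[CH:1]=[N+:3]=[N-:4].FC(F)(F)[C:6]#[C:2]C(F)(F)F>>C[C@@H:1]1[N:3]=[N:4][C:2](C(F)(F)F)=[C:6]1C(F)(F)F`

`Clc1ccc([CH:1]=[N+:3]=[N-:4])cc1.FC(F)(F)[C:6]#[C:2]C(F)(F)F>>FC(F)(F)[C:6]1=[C:2](C(F)(F)F)[N:4]=[N:3][C@@H:1]1c1ccc(Cl)cc1`

The pair shown is made of two reactions of a single class: each time, from left to right as drawn, a 1,3-dipolar cycloaddition of a diazo compound to an alkyne.

The methyl member and the 4-chlorophenyl member start from the same alkyne: C2 and C6 are joined by a triple bond, and each of these two carbons carries a trifluoromethyl group. Beside it on the left-hand side of each reaction stands one diazo compound, with the chain C1, N3, N4. C1 is doubly bonded to N3 and N3 doubly bonded to N4, with a formal plus charge on N3 and a formal minus charge on N4. On the right-hand side of each reaction stands one molecule, a ring of five atoms: C1, N3, N4, C2 and C6. The drawings of the two members change in the same way. The right-hand side has two bonds that the left-hand side lacks: the new bond C1-C6 and the new bond N4-C2. C1-N3 drops to a single bond. C6-C2 is a triple bond on the left-hand side and a double bond on the right-hand side. The formal charges on N3 and N4 are gone.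

The one group that is changed stands on C1: a methyl group in the methyl member, a 4-chlorophenyl group in the 4-chlorophenyl member. On the left-hand side this group is bonded directly to the diazo carbon C1. On the right-hand side it is bonded to the same atom, now the ring carbon between N3 and C6. C1 is an atom whose bonds change, on each side of each reaction.

The four numbers rest on the structures optimised at B3LYP-D3(BJ)/def2-SVP, on which the harmonic frequencies are computed at the same level; neither the level nor the medium changes: each number is a reaction energy at B3LYP-D3(BJ)/def2-SVP in the gas phase; both reaction energies are defined alike: the difference between the separate, relaxed molecules of the two sides, with the left-hand side subtracted; lower means further towards the negative; at 1.0 kcal/mol or less apart, two reaction energies are too close to call; in the free energies the temperature is 298.15 K and each molecule is an ideal gas at 1 atm; two molecules end as one in both reactions: translation and rotation are given up for vibration, a loss of entropy that the free energy counts and the electronic energy does not.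

Taken in electronic energy, the reaction energy is -63.2 kcal/mol in the methyl member's case and -55.3 kcal/mol in the 4-chlorophenyl member's, so that the methyl member lies 7.9 kcal/mol lower.

In free energy the reaction energy of the methyl member is -45.1 kcal/mol and that of the 4-chlorophenyl member -38.6 kcal/mol; the two differ by 6.5 kcal/mol, with the methyl member the lower.

The difference, the 4-chlorophenyl member's reaction energy less the methyl member's, is itself a reaction energy: that of a formal exchange, the 4-chlorophenyl member's reaction run forwards and the methyl member's run backwards.

As the kind of energy changes, the methyl member's reaction energy shifts by +18.1 kcal/mol, the 4-chlorophenyl member's by +16.7 kcal/mol; the difference was +7.9 kcal/mol and becomes +6.5 kcal/mol: a change of 1.4 kcal/mol.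

For 566 counted pairs from 491 reactions of the class, this change of the kind of energy shifts a reaction energy by 17.7 kcal/mol and the difference within a pair by 0.6 kcal/mol, median sizes; in eight pairs out of ten the difference changes by at most 1.3 kcal/mol; for the 448 pairs that can be ranked in electronic energy, the ranking in free energy is the same in 392, reversed in none and too close to call in 56; the pairs counted for the class include this pair.

For a pair of the class that was not counted, estimate the difference in free energy by the one in electronic energy; eight times out of ten the two lie within 1.3 kcal/mol; of the 448 ranked pairs the ranking survives in 392; for a single reaction energy the median shift is 17.7 kcal/mol: at least twice a difference's 0.6 kcal/mol; the accuracy of the harmonic treatment is not what these counts test.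

This pair: a change of 1.4 kcal/mol in the difference, outside the 1.3 kcal/mol that covers eight pairs in ten; the methyl member stays the lower member, in electronic energy and in free energy.

How often such an estimate holds was counted on some computed cases of the class; for further cases it may hold less often.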